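`c1coc([CH2:2]/[CH:9]=[CH:6]\[CH:1]=[CH:3]/[CH:11]=[CH2:10])c1>>c1coc(/[CH:2]=[CH:9]/[CH:6]=[CH:1]\[CH:3]=[CH:11]/[CH3:10])c1`

`NC(=O)[CH2:2]/[CH:9]=[CH:6]\[CH:1]=[CH:3]/[CH:11]=[CH2:10]>>NC(=O)/[CH:2]=[CH:9]/[CH:6]=[CH:1]\[CH:3]=[CH:11]/[CH3:10]`

The two reactions shown share their class: either one, taken from left to right as drawn, is a [1,7]-sigmatropic hydrogen shift.

The 2-furyl member and the carbamoyl member share one open carbon chain, with the atoms in the sequence C2, C9, C6, C1, C3, C11, C10, and one migrating atom, H2. On the left-hand side of each reaction, the chain holds three double bonds, with a methylene group at C10 and a saturated carbon at C2 that bears H2. On the right-hand side of each, the chain again holds three double bonds, with a methyl group at C10 that includes H2 and a doubly bonded carbon at C2. The right-hand side has H2-C10 as a new bond, and H2-C2 is lost. C2-C9, C6-C1 and C3-C11 rise to double bonds, and C9-C6, C1-C3 and C11-C10 drop to single bonds. The one group that is changed is the substituent on C2. In the 2-furyl member it is a furan ring, bonded through the ring carbon next to its oxygen. In the carbamoyl member it is a carbonyl carbon that also bears an amino group. On each side of both reactions, this group stands directly on C2, an atom whose bonds change.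

Only the medium changes; the reaction energies stay electronic and at B3LYP-D3(BJ)/def2-SVP; right-hand side less left-hand side, taken between the reactant and the product, each at its lowest located minimum: that is either member's reaction energy; two reaction energies within 1.0 kcal/mol of each other are too close to call; otherwise the more negative one is named as the lower; the four numbers rest on the structures optimised in the gas phase.

For the reaction energy in the gas phase the calculation returns -10.3 kcal/mol for the 2-furyl member and -5.1 kcal/mol for the carbamoyl member: a difference of 5.2 kcal/mol, and the 2-furyl member lies lower.

The 2-furyl member's reaction energy in a conductor-like polarizable continuum model of acetonitrile amounts to -10.4 kcal/mol, the carbamoyl member's to -6.1 kcal/mol: the 2-furyl member is lower in reaction energy by 4.3 kcal/mol.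

On paper, the carbamoyl member's reaction forwards and the 2-furyl member's backwards add up to an exchange, whose energy is the carbamoyl member's reaction energy less the 2-furyl member's.

On going from the gas phase to the conductor-like model of acetonitrile the reaction energy of the 2-furyl member shifts by -0.1 kcal/mol, the one of the carbamoyl member by -1.0 kcal/mol; with its sign, the difference is +5.2 kcal/mol before and +4.3 kcal/mol after the change, 0.9 kcal/mol apart.

In this class, where 140 pairs of 63 reactions are counted, one reaction energy shifts by 0.2 kcal/mol and a pair's difference by 0.2 kcal/mol (median sizes); in eight pairs out of ten the difference changes by 0.6 kcal/mol at most; for the 90 pairs that can be ranked in the gas phase, the ranking in the conductor-like model of acetonitrile is the same in 87, reversed in none and too close to call in 3; this pair was itself counted.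

Looking ahead to the next pair of this class, no correction is applied: the difference in the gas phase is taken over in the conductor-like model of acetonitrile, and eight times out of ten that misses by 0.6 kcal/mol or less; the lower member stays the lower in 87 of 90 pairs that can be ranked; for a single reaction energy the median shift, 0.2 kcal/mol, is not above the 0.2 kcal/mol by which a difference changes; the 0.6 kcal/mol reflects how the differences scatter, not how accurate the continuum model is.

In this pair the difference changes by 0.9 kcal/mol, outside the rule's 0.6 kcal/mol; in the gas phase as in the conductor-like model of acetonitrile, the lower reaction energy belongs to the 2-furyl member.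

How often such an estimate holds was counted on some computed cases of the class; for further cases it may hold less often.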